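`c1ccc([NH2+:3][BH3-:7])cc1.C/[CH:9]=[N:6]/C>>c1ccc([NH:3][BH2:7])cc1.C[CH2:9][NH:6]C`

`Fc1ccccc1[NH2+:3][BH3-:7].C/[CH:9]=[N:6]/C>>Fc1ccccc1[NH:3][BH2:7].C[CH2:9][NH:6]C`

Taken from left to right as drawn, each of the two reactions is a transfer of two hydrogens from an amine borane to an imine.

The single change between the phenyl member and the 2-fluorophenyl member is one fluorine atom, which stands in place of a ring hydrogen in the 2-fluorophenyl member. On the left-hand side of each member stand an amine borane and the imine. In the amine borane, N3 carries H3, a second hydrogen and the ring, and is bonded to B7, which carries H7 and two further hydrogens; N3 bears a formal positive charge and B7 a formal negative one. In the imine, a double bond joins C9 and N6. On the right-hand side stand two neutral molecules: a boron-nitrogen compound in which N3 has one hydrogen and B7 has two, and an amine in which N6 carries the former H3, a methyl group and the ethyl group that contains C9. In both members, H3-N6 and H7-C9 are new bonds; H3-N3 and B7-H7 are lost, and C9-N6 drops to a single bond. The changed group is bonded to N3 on both sides, and N3 is an atom whose bonds change. Its fluorine stands on the ring carbon next to the carbon bonded to N3.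

Reactants and products keep their gas-phase structures, and the solvent model is applied to these in a single-point calculation; right-hand side less left-hand side, taken between the separate, relaxed molecules of the two sides: that is either member's reaction energy; neither the kind of energy nor the level changes: each number is an electronic reaction energy at B3LYP-D3(BJ)/def2-SVP; which member has the lower, that is the more negative, reaction energy is said only for differences above 1.0 kcal/mol.

In the gas phase, -30.6 kcal/mol is computed as the reaction energy of the phenyl member, -31.5 kcal/mol as that of the 2-fluorophenyl member; the two differ by 0.9 kcal/mol: too close to call.

In a conductor-like polarizable continuum model of acetonitrile the phenyl member shows a reaction energy of -20.9 kcal/mol, the 2-fluorophenyl member one of -22.0 kcal/mol; the two differ by 1.1 kcal/mol, with the 2-fluorophenyl member the lower.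

On paper, the 2-fluorophenyl member's reaction forwards and the phenyl member's backwards add up to an exchange, whose energy is the 2-fluorophenyl member's reaction energy less the phenyl member's.

The step from the gas phase to the conductor-like model of acetonitrile changes the reaction energy of the phenyl member by +9.7 kcal/mol and that of the 2-fluorophenyl member by +9.5 kcal/mol; with its sign, the difference is -0.9 kcal/mol before and -1.1 kcal/mol after the change, 0.2 kcal/mol apart.

From 125 reactions of this class 151 pairs were formed and counted: a reaction energy shifts by 10.8 kcal/mol in the median, a difference by 0.5 kcal/mol (sizes only); eight in ten differences change by 1.1 kcal/mol at most; of 95 pairs with a lower member in the gas phase, that member is still the lower in the conductor-like model of acetonitrile in 91, the other one in none, and the call is too close in 4; this pair is one of the pairs counted for the class.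

Given a further pair from this class, take the difference in the conductor-like model of acetonitrile to be its value in the gas phase: within 1.1 kcal/mol of that value eight times out of ten; of the 95 ranked pairs the ranking survives in 91; a difference changes by 0.5 kcal/mol in the median, a reaction energy on its own shifts by 10.8 kcal/mol: at least twice as much; whether the continuum model is right in itself, these counts do not say.

This pair: a change of 0.2 kcal/mol in the difference, within the 1.1 kcal/mol that covers eight pairs in ten; the call is too close in the gas phase; in the conductor-like model of acetonitrile the lower reaction energy belongs to the 2-fluorophenyl member.

How often such an estimate holds was counted on some computed cases of the class; for further cases it may hold less often.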